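What could the forecaster see, and what could it not? It could see the two drawn structures, the bonds that change, the level, the medium and what was asked. It could see no energy, no length and no charge, so every figure it offered had to come from the drawing alone.

The reaction as drawn is `CC(=O)c1cc[n:4]cc1.C[CH:3](C)[Br:2]>>CC(=O)c1cc[n+:4]([CH:3](C)C)cc1.[Br-:2]`. As drawn, from left to right, this step is a Menshutkin-type alkylation of an azine at nitrogen by an alkyl halide. Partner A is `CC(=O)c1cc[n:4]cc1`, which bears N4, and partner B is `C[CH:3](C)[Br:2]`, which bears Br2 and C3.

What does the drawing itself settle? The ring of partner A has six atoms, one of them N4, and an acetyl group stands on the ring carbon opposite N4. C3 carries two methyl groups and Br2. N4-C3 forms and C3-Br2 breaks, N4 ends with a formal positive charge, and Br2 ends as bromide. Everything beyond that has to be reasoned or computed.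

The first thing to ask is how hard the step should be. The forecaster reasoned that the acetyl group would draw electron density away from N4 and make it a poorer nucleophile. It expected the two methyl groups on C3 to hinder the approach from the back side and to raise the barrier. Bromide should be a good leaving group, and the polar medium should help the separating charges. From these points the forecaster inferred one figure for the barrier above the complex of the two partners.

The second thing to ask is what the transition state should look like. The forecaster pictured the carbon-bromine bond as easy to stretch, and it expected the forming nitrogen-carbon bond to be still long, with only partial bonding to both partners. It gave each of the two bonds a figure. It reasoned that bond breaking would run ahead of bond formation, and it judged that the transition state would be central.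

Each of these claims can now be tested, starting with the forming bond. As a yardstick the calculation has N4-C3 measuring 1.51 Å at the product end of the path. The optimised transition state has N4-C3 measuring 2.36 Å at the transition state. The forecast of 2.15 Å for N4-C3 came out 0.21 Å too short.

What of the bond that breaks? It starts as C3-Br2 measuring 2.02 Å at the reactant end of the path, and the computed structure then has C3-Br2 measuring 2.68 Å at the transition state. The forecast of 2.45 Å for C3-Br2 came out 0.23 Å too short. The three reacting atoms make an angle N4-C3-Br2 of 152° at the transition state.

Two lengths do not yet say where on the path this structure stands, and a second measure is needed. For that question, charges are IAO charges and bond orders are Wiberg bond orders in the IAO basis, at B3LYP-D3(BJ)/ma-def2-SVP (with p functions on hydrogen). The calculation has a bond order of 0.22 for N4-C3 at the transition state and a bond order of 0.36 for C3-Br2. Set against the two ends of the path, N4-C3 has covered 24% of the way to its product bond order, and C3-Br2 has covered 61% of the way to its product bond order. On average the two forming and breaking bonds stand at 43% of their change in bond order, with a synchronicity of 0.57 at the transition state. The blind forecast that the transition state would be central holds: the transition state is central.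

Where has the charge gone by this point? For the leaving atom there is Br2 with a charge of -0.19 e at the reactant end of the path, and then Br2 with a charge of -0.72 e at the transition state. For the attacking atom there is N4 with a charge of -0.31 e at the reactant end of the path, and then N4 with a charge of -0.22 e at the transition state. For the carbon between them there is C3 with a charge of -0.06 e at the reactant end of the path, and then C3 with a charge of 0.14 e at the transition state. Counted by partners, partner A has given up 0.17 e of charge at the transition state, and partner B has taken up 0.17 e of charge at the transition state.

Energies come next, and what follows is electronic energy at ωB97M-V/def2-TZVP on geometries from B3LYP-D3(BJ)/ma-def2-SVP (with p functions on hydrogen) in a conductor-like polarizable continuum model of acetonitrile wherever nothing else is named, with each barrier counted from the complex of the two partners; the geometries were optimised in that medium too. What does it cost to bend each partner into this shape? The electronic distortion energy of partner A at B3LYP-D3(BJ)/ma-def2-SVP (with p functions on hydrogen) in a conductor-like polarizable continuum model of acetonitrile, 0.1 kcal/mol, is smaller than that of partner B, 19.9 kcal/mol. Against that cost stands an electronic interaction energy of -7.8 kcal/mol between the two distorted partners at the transition state at B3LYP-D3(BJ)/ma-def2-SVP (with p functions on hydrogen) in a conductor-like polarizable continuum model of acetonitrile. On the orbital side, the gap from the HOMO of partner A to the LUMO of partner B at B3LYP-D3(BJ)/ma-def2-SVP (with p functions on hydrogen), 6.8 eV, is larger than the gap from the HOMO of partner B to the LUMO of partner A at B3LYP-D3(BJ)/ma-def2-SVP (with p functions on hydrogen), 5.3 eV.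

How much does the medium matter? Going from the gas phase to a conductor-like polarizable continuum model of acetonitrile at B3LYP-D3(BJ)/ma-def2-SVP (with p functions on hydrogen), both on the geometries optimised in a conductor-like polarizable continuum model of acetonitrile, in electronic energy, lowers the barrier, counted from the separated molecules, by 9.5 kcal/mol. And what separates the two ends of the path? The calculation has a reaction energy in electronic energy between the minima at the two ends of the path at ωB97M-V/def2-TZVP//B3LYP-D3(BJ)/ma-def2-SVP (with p functions on hydrogen) in a conductor-like polarizable continuum model of acetonitrile that comes to -17.1 kcal/mol.

One question remains open, the height of the barrier itself, and one functional alone is a thin basis for answering it. Keeping the structures of the saddle point and of the minima on both sides as B3LYP-D3(BJ)/ma-def2-SVP (with p functions on hydrogen) gave them, the barrier in electronic energy above the complex of the two partners in a conductor-like polarizable continuum model of acetonitrile is 17.3 kcal/mol at B3LYP-D3(BJ)/ma-def2-SVP (with p functions on hydrogen), 18.0 kcal/mol at B3LYP-D3(BJ)/def2-TZVP, 22.5 kcal/mol at M06-2X/def2-TZVP, 21.5 kcal/mol at PBE0-D3(BJ)/def2-TZVP and 22.5 kcal/mol at ωB97M-V/def2-TZVP. The blind forecast of 25.0 kcal/mol for the barrier in electronic energy above the complex of the two partners at ωB97M-V/def2-TZVP//B3LYP-D3(BJ)/ma-def2-SVP (with p functions on hydrogen) in a conductor-like polarizable continuum model of acetonitrile came out 2.5 kcal/mol too high.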